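The groups on the reacting atoms can be read off the drawn reaction: `Clc1ccccc1[C@@H:4]1[CH:8]=[CH:3][CH2:6][CH:10]=[CH:1]1>>Clc1ccccc1-[c:4]1[cH:8][cH:3][cH:6][cH:10][cH:1]1.[H][H]`. As drawn, from left to right, this step is a loss of dihydrogen from a cyclohexa-1,4-diene to an arene. The reactant `Clc1ccccc1[CH:4]1[CH:8]=[CH:3][CH2:6][CH:10]=[CH:1]1` is a six-membered carbon ring with two saturated ring carbons, C4 and C6, and two ring carbons stand between them on each side. C4 bears one hydrogen, H4, and an aryl substituent: a benzene ring with a chlorine on the carbon next to the one bound to C4. C6 bears two hydrogens, H6 and a second one, and no other group. On one side of the ring, C4 is attached to C8, C8 is double-bonded to C3, and C3 is attached to C6. On the other side, C4 is attached to C1, C1 is double-bonded to C10, and C10 is attached to C6. Each of these four alkene carbons bears one hydrogen. The chlorine-bearing ring takes no part in the bond changes: neither its own bonds nor the bond that joins it to C4 stand among those that change.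

Two bonds to hydrogen break, H4-C4 and C6-H6, one on each saturated carbon. One bond forms, H4-H6, between those two hydrogens, and it gives dihydrogen, `[H][H]`. Four ring bonds gain double-bond character: C4-C8 and C4-C1 at the substituted carbon, C3-C6 and C6-C10 at the carbon that loses H6. The two bonds drawn double in the reactant, C8-C3 and C10-C1, lose double-bond character. The product `Clc1ccccc1-[c:4]1[cH:8][cH:3][cH:6][cH:10][cH:1]1` has a new benzene ring in place of the diene ring: C4 now bears the chlorinated aryl group and no hydrogen, and C6 bears a single hydrogen.

Counted from the reactant at its lowest located minimum; in this class one molecule passes through the saddle point; all at B3LYP-D3(BJ)/def2-SVP, geometries and harmonic frequencies too, as an ideal gas at 298.15 K and 1 atm. The Gibbs free energy of activation is the electronic barrier plus the changes in zero-point energy and thermal enthalpy, plus the entropy term, which is minus the temperature times the change in entropy. This reaction's barrier: 45.9 kcal/mol in electronic energy, 41.8 kcal/mol in free energy; the correction is -4.1 kcal/mol. Four in five of 74 counted reactions of the class show a correction from -4.3 kcal/mol to -3.5 kcal/mol, median -4.0 kcal/mol; here it lies inside that range. For a further reaction of the class: its electronic barrier less 4.0 kcal/mol, margin 0.5 kcal/mol: enough in at least four of five counted reactions. Here: 45.9 kcal/mol less 4.0 kcal/mol leaves 41.9 kcal/mol, against 41.8 kcal/mol computed: 0.1 kcal/mol apart, inside the margin.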